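How high is the barrier that separates the two forms of this molecule as one ring swings past the other? The drawing opens the question: `Cc1c[c:10]([CH3:5])[n:8](-[c:6]2[cH:4]c(N3CCCc4ccccc43)cc[c:7]2[N+:1]([O-])=[O:2])[n:3]1`. What happens here is the passage of two linked aromatic rings through a common plane. A pyrazole ring, with its adjacent nitrogens N8 and N3, is joined through N8 to C6 of a benzene ring, and C6 lies between C4 and C7 on that ring. One substituent of the benzene ring is a nitro group, with nitrogen N1 and oxygen O2. Para to it stands the nitrogen of a tetrahydroquinoline, whose saturated ring holds three methylene groups and is fused to a second benzene ring. The pyrazole ring also carries a methyl group on the carbon bonded to N3, on the far side from the link. A neural network potential named OrbMol v2 gave both geometries and energies. Start and end are drawn alike, with the same bonds throughout, and the path runs from the first minimum through the transition state to the second minimum. Around N8-C6, N3 is bare, C10 bears a methyl group, C4 bears a hydrogen and C7 bears a nitro group. The drawing leaves several matters open. How far do the ring planes stand from each other at the two minima? Which atoms meet when the rings share a plane? How tight do those contacts become, and does the angle at N8 open to admit them? Does the nitro group hold its place? The angle between the two ring planes goes from about 60° in the first minimum to 1° at the transition state and to about 65° in the second minimum. In the flat form C10 lines up with C4, and N3 with C7. At the transition state the torsion C10-N8-C6-C7 comes to -179°. Where C10 passes C4, H5···H4 closes to 2.04 Å in the transition structure; at the transition state, where N3 meets C7, N3···N1 is down to 2.59 Å. The angle C10-N8-C6 passes from 128° in the first minimum to 132° at the transition state and to 128° in the second minimum. C7-N1 turns as well on the way. The potential approximates ωB97M-V/def2-TZVPD. The energies along the path now settle the opening question. Gas-phase electronic energy is meant, measured from the first minimum, save where noted. Passage through the transition state takes a barrier of 7.0 kcal/mol in electronic energy and a free energy barrier of 8.3 kcal/mol at 298 K (low modes after Grimme). The barrier is that of a single initial conformer. Do the two ends of the path differ in energy? The end minus the start is 0.8 kcal/mol in electronic energy, too little to call one the lower. The free energy of the step at 298 K comes to 0.5 kcal/mol. Only this passage was computed, not the one that brings C10 past C7.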